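How far along its path does the saddle point of this step lie, and where does that place the step among the others of its class? The groups at the reacting atoms can be read from the reaction as drawn: `C/[N+:5]([CH2-:8])=[CH:7]\C#N.CO[C:6](C)=[CH2:1]>>CO[C@@:6]1(C)[CH2:8][N:5](C)[C@@H:7](C#N)[CH2:1]1`. As drawn, from left to right, this step is a 1,3-dipolar cycloaddition of an azomethine ylide to an alkene.

In the ylide `[CH2-:8]/[N+:5](C)=[CH:7]/C#N`, N5 carries the formal positive charge and is bonded to three carbons: a methyl group, the methylene end C8 and the methine carbon C7. C8 carries the formal negative charge and bears two hydrogens. C7 is drawn with a double bond to N5 and bears one hydrogen and the cyano group, which therefore sits directly on a reacting atom. The methyl group on N5 stands next to both reacting carbons of this molecule and takes part in no bond change.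

In the alkene `[CH2:1]=[C:6](C)OC`, the double bond joins C6 and C1. C1 is a methylene end with two hydrogens. C6 bears a methoxy group, attached through its oxygen, and a methyl group, and it has no hydrogen. Each of the two molecules thus brings one methylene end, C8 and C1, and one substituted end, C7 and C6.

Two bonds form in this step. C7-C1 is the new bond between the carbon with the cyano group and the methylene end of the alkene. C8-C6 is the new bond between the methylene end of the ylide and the carbon with the methoxy and methyl groups. Each new bond therefore joins a substituted end of one molecule to a methylene end of the other. C1-C6, the double bond of the alkene, drops to a single bond, and so does N5-C7, the double bond of the ylide. No bond breaks as drawn.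

The product is `CO[C@:6]1(C)[CH2:1][C@H:7](C#N)[N:5](C)[CH2:8]1`, a saturated ring of five atoms, four carbons and one nitrogen. Going round it from N5, the ring runs through C8, C6, C1 and C7 and back to N5. N5 has no formal charge there and keeps its methyl group. C6 keeps the methoxy and methyl groups, C7 keeps the cyano group and its hydrogen, and both carbons are drawn as stereocentres. The transition state on this path has the exo shape. Endo and exo go by the alkene's methyl group here, and not by its ether group.

Energies are electronic, at B3LYP-D3(BJ)/def2-SVP in the gas phase, counted from the complex of the two partners; how far a bond has come means the share made of its change in Wiberg bond order between the path's two ends. 8.6 kcal/mol up to the saddle point, -44.0 kcal/mol from end to end of the path. The saddle point in numbers: C7-C1 2.40 Å (bond order 0.28) and C8-C6 2.34 Å (bond order 0.30). The 258 steps of its class, computed alike, have a median of 27% for how far the two forming bonds have come at the saddle point, and eight of ten lie between 20% and 30%; here it is 29% on the mean: this step lies at the upper edge of that span, within a point of its end. Halved at the median of their reaction energies, -43.0 kcal/mol, these steps show a median of 26% at the saddle points of the more downhill half and of 27% in the other half: within a point of each other: in this class the two halves do not part; this step is of the more downhill half. Its class beside two others computed alike, in the order of their median reaction energies; each gives that median and the median of how far the bonds have come at the saddle points: this step's own class, 258 steps: -43.0 kcal/mol, 27%; 120 steps of the kind a propargyl Claisen-type [3,3]-sigmatropic rearrangement to an allene: -24.9 kcal/mol, 38%; 45 steps of the kind a loss of dihydrogen from a cyclohexa-1,4-diene to an arene: -3.4 kcal/mol, 47%. In this step's class the bonds have come within 7 points of the class's median in eight of ten or more of the steps: so much to allow for on a next step of the class. For steps of this kind the more reliable ωB97M-V/def2-TZVP puts the reaction energy about 9 kcal/mol lower than B3LYP-D3(BJ)/def2-SVP does, which would make it about -53 kcal/mol for this step. At ωB97M-V/def2-TZVP the median reaction energy for this step's class would be about -52 kcal/mol in place of -43.0 kcal/mol.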